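Notes to self, reading the drawing before anything else. In `CC(=O)[C:2]#[N+:4][O-:6]`, C2 carries an acetyl group and is triple-bonded to N4. N4 bears a formal positive charge, and O6, attached to N4, bears a formal negative charge. The reactive end atoms of this chain are therefore C2 and O6, with the acetyl carbonyl carbon directly on C2 and nothing on O6.

The other molecule, `N#C[C:3]1=[CH:1]CCC1=O`, is a cyclopentenone with five ring atoms. C3 and C1 are the two ring carbons joined by the double bond. C3 carries the cyano group and is also bonded directly to the ketone carbon. C1 carries one hydrogen and is bonded to a ring methylene, and a second methylene links that one to the ketone carbon.

Now what happens at these atoms. The two molecules join at both ends of the chain: C2-C3 forms and O6-C1 forms. In the same step, C2-N4 drops from a triple to a double bond and C3-C1 drops to a single bond. The formal charges on N4 and O6 are gone in the drawn product.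

The product is `CC(=O)[C:2]1=[N:4][O:6][C@@H:1]2CCC(=O)[C@:3]12C#N`. Its new five-membered ring runs through C2, N4, O6, C1 and C3, and it shares C1 and C3 with the carbocycle, so the product is a fused bicycle. The acetyl group stays on C2, now a ring carbon double-bonded to N4. The cyano group stays on C3, which now has four carbon neighbours: C2, C1, the ketone carbon and the cyano carbon. The ketone stays in the carbocycle, next to C3. C1 keeps its hydrogen and now carries O6. Both C1 and C3 are drawn as stereocentres.

This reaction's class has a card, which rests on 31 reactions of our own computing; each is, as drawn, a 1,3-dipolar cycloaddition of a nitrile oxide to an alkene, and has a path that joins its two ends; all of them pair a nitrile oxide with a cyclic enone, and have 13 to 17 non-hydrogen atoms in all. Energies are electronic energies at ωB97M-V/def2-TZVP//B3LYP-D3(BJ)/def2-SVP in the gas phase; a barrier counts from the separated molecules. The card's median barrier is 11.9 kcal/mol, and eight of ten of its barriers lie between 7.8 kcal/mol and 14.8 kcal/mol. With each member left out in turn, the median of the others misses its barrier by 2.2 kcal/mol on the mean and comes within two kcal/mol for 58% of them. Left out in its turn, this reaction is given 11.9 kcal/mol. Calculated, the barrier is 8.8 kcal/mol. Among the card's barriers this one lies inside the span that holds eight of ten. The estimate is 3.1 kcal/mol too high; this miss is larger than the card's mean error, 2.2 kcal/mol. At the saddle point, C2-C3 measures 2.10 Å to 2.29 Å in eight of ten of the card's reactions, 2.20 Å by the card's estimate and 2.24 Å in the calculation; O6-C1 measures 2.11 Å to 2.58 Å in eight of ten of the card's reactions, 2.41 Å by the card's estimate and 2.05 Å in the calculation. By how far its bonds have changed, this is an early transition state.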